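One molecule, `[BH3-:5][NH3+:1]`, joins two heavy atoms, B5 and N1, and each of them carries three hydrogens. As drawn, N1 bears a positive formal charge and B5 a negative one. H1 is one of the hydrogens on N1, and H5 is one of those on B5. The other molecule, `C/[N:7]=[CH:3]/C(C)C`, has a double bond between C3 and N7. C3 carries an isopropyl group and one hydrogen, and N7 carries a methyl group.

What must happen at these atoms? The labelled reaction is `[BH3-:5][NH3+:1].CC(C)/[CH:3]=[N:7]/C>>[BH2:5][NH2:1].CC(C)[CH2:3][NH:7]C`. H1 moves from N1 to N7, and H5 moves from B5 to C3. Reading the two sides against each other, the H1-N1 bond and the B5-H5 bond break, the H1-N7 bond and the H5-C3 bond form, and C3-N7 drops to a single bond. The products are `[BH2:5][NH2:1]`, with B5 and N1 still joined, and `C[NH:7][CH2:3]C(C)C`, in which N7 carries the former H1 and the methyl group.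

Each of the two hydrogens passes from one heavy atom to another. Where on the path of these changes does the transition state lie? Two conventions come in here. Energies are given in electronic energy at B3LYP-D3(BJ)/def2-SVP in the gas phase, unless something else is named, and a barrier is counted from the complex of the two partners. In the same way, by bond order is meant the Wiberg bond order in the IAO basis, by charge the IAO charge. As for the place on the path, the transition state lies at 41% of the stretch of the path in which the bonds change. Its character can be stated as well: judged by how far the bond changes have come, the transition state is early.

What is there to see at that saddle point? Attention goes to the two hydrogens in passage, H1 with N1 and N7, H5 with B5 and C3: at 41% of the stretch of the path in which the bonds change the electronic energy at B3LYP-D3(BJ)/def2-SVP in the gas phase is 18.1 kcal/mol above the complex of the two partners, with H1-N7 at 1.31 Å (bond order 0.43), H5-C3 at 1.61 Å (0.28), H1-N1 at 1.27 Å (0.48), B5-H5 at 1.33 Å (0.66). How do the two bonds at each hydrogen stand against each other there? At the transition state, H1-N1 and H1-N7 are about equally far along, and at the transition state, B5-H5 and H5-C3 are about equally far along.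

How high is this saddle point? The calculation gives a barrier in electronic energy above the complex of the two partners at B3LYP-D3(BJ)/def2-SVP in the gas phase that comes to 18.1 kcal/mol. Beside it stands a barrier in electronic energy above the complex of the two partners at ωB97M-V/def2-TZVP//B3LYP-D3(BJ)/def2-SVP in the gas phase that comes to 21.6 kcal/mol.

Do the bonds change together or one after the other? Along the path the bonds change in one stage. For the hydrogen H1, H1-N1 is half changed at 44% of the stretch of the path in which the bonds change, and H1-N7 is half changed at 44% of that stretch. For the hydrogen H5, B5-H5 is half changed at 50% of that stretch, and H5-C3 is half changed at 52% of that stretch.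

What remains is the product end of the stretch. There is N7 with the former H1 and C3 with H5 to look at, and the distances back to N1 and B5: at 100% of the stretch of the path in which the bonds change the electronic energy at B3LYP-D3(BJ)/def2-SVP in the gas phase is 12.0 kcal/mol below the complex of the two partners, with H1-N7 at 1.02 Å (bond order 0.88), H5-C3 at 1.12 Å (0.86), H1-N1 at 2.04 Å (0.04), B5-H5 at 1.93 Å (0.07).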